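Problem: for the rearrangement `[H]/N=[C:6]1/[NH:7][C:5]1(C(N)=O)[CH2:8]C>>[H]/N=[C:6](\[C:5](C(N)=O)=[N:7]\[H])[CH2:8]C`, how high is the barrier, and what is the reaction energy? The convention for the answer is this: unless something else is named, an energy here is an electronic energy at B3LYP-D3/TZVP in the gas phase, and a barrier is counted from the reactant as the data set optimised it on its own. The RGD1 data set reports no path followed from this saddle point at a DFT level; it assigned the saddle point to this reaction with a trained classifier; the energies, at B3LYP-D3/TZVP, are the set's own, and the bond orders and charges are ours, at B3LYP-D3(BJ)/def2-SVP on the set's geometries. The data set lists this step in the opposite direction: the side told here as the reactant is the one that it lists as the product, and the barrier told here is counted from the data set's own energies of the saddle point and of that side.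

Solution. Read the structures as drawn. The reactant `[H]/N=[C:6]1/[NH:7][C:5]1([CH2:8]C)C(N)=O` holds a ring of three atoms, C5, C6 and N7. C6 bears an exocyclic imino nitrogen. C5 bears a primary amide group and an ethyl group, which is attached through C8. The product `[H]/N=[C:6]([CH2:8]C)\[C:5](=[N:7]\[H])C(N)=O` is an open chain in which C5 and C6 remain bonded to each other and each is drawn with a double bond to a nitrogen atom. Setting the two pictures side by side gives the list of changes. C6-N7 breaks, and with it the ring is opened. C8-C5 breaks and C8-C6 forms, so the ethyl group sits on the neighbouring carbon in the product. C5-N7 rises to a double bond. The four reacting atoms C5, C6, N7 and C8 form a ring of four atoms at the transition state, and there is one product molecule.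

What kind of saddle point does that imply, and how high does it lie? The forecaster reasoned that opening the small ring and placing two imine groups next to the amide group should put the product below the reactant. It reasoned that the saddle point would nevertheless be costly, because a ring bond has to break while an alkyl group bridges two carbons. The forecaster argued that alkyl groups migrate poorly compared with hydrogen or aryl groups. It mistakenly thought that the imino group on C6 would give little support to positive charge at C6 (the imino nitrogen's lone pair in fact stabilises such a charge, as in a nitrilium ion), and it thought that the amide group on C5 would work against the shift as well. The forecaster judged that the exocyclic imine could take up some of the negative charge on N7, and that this should keep the barrier below that of an unassisted alkyl shift. For the geometry, the forecaster pictured the ring as partly opened at the saddle point, with C6-N7 stretched beyond a single bond. It expected C8 to bridge C5 and C6, with the new bond to C6 still long.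

Now the geometry of the saddle point. The calculation gives lengths of 1.97 Å for C8-C5 and 2.37 Å for C6-N7 and 2.24 Å for C8-C6 at the transition state. On the ring bond: the forecast of 2.02 Å for C6-N7 came out 0.35 Å too short. On the new carbon-carbon bond: the forecast of 2.15 Å for C8-C6 came out 0.09 Å too short, which counts as a hit.

The next question is how far each bond has changed in this one picture. For what follows, charges are IAO charges and bond orders are Wiberg bond orders in the IAO basis, at B3LYP-D3(BJ)/def2-SVP on the data set's geometries. For the ring bond, C6-N7 has made 86% of its change in bond order at the transition state. For the two bonds of the migrating carbon, C8-C5 has made 56% of its change in bond order, and C8-C6 has made 29% of its change in bond order. The calculation also gives a bond order of 1.41 for C5-N7. The charges at the ring bond that opens are a charge of -0.68 e on N7 and a charge of 0.29 e on C6. Averaged over the bonds, the three forming and breaking bonds have made 57% of their change in bond order on average, and the transition state is central.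

With the saddle point described, the energies can be given. For the climb the calculation gives a 61.0 kcal/mol barrier in electronic energy at B3LYP-D3/TZVP in the gas phase (above the reactant as the data set optimised it on its own). On the height of the barrier: the blind forecast of 44.0 kcal/mol for the barrier in electronic energy at B3LYP-D3/TZVP in the gas phase (above the reactant as the data set optimised it on its own) came out 17.0 kcal/mol too low. For the balance between the two sides the calculation gives a -23.5 kcal/mol reaction energy in electronic energy at B3LYP-D3/TZVP in the gas phase (between the molecules of the two sides, each as the data set optimised it on its own). The way back from the open chain to the three-membered ring has an 84.5 kcal/mol reverse barrier in electronic energy at B3LYP-D3/TZVP in the gas phase (above the product as the data set optimised it on its own).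

The answer: a barrier of 61.0 kcal/mol in electronic energy at B3LYP-D3/TZVP in the gas phase (above the reactant as the data set optimised it on its own); a reaction energy of -23.5 kcal/mol in electronic energy at B3LYP-D3/TZVP in the gas phase (between the molecules of the two sides, each as the data set optimised it on its own).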